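Which bonds change in `C/[C:1](=[N:8]\c1cc(F)cc(F)c1)[O:3][c:9]1ccccc1>>C[C:1]([N:8](c1cc(F)cc(F)c1)[c:9]1ccccc1)=[O:3]`, and how high is the barrier on the way?

Let us begin with what the drawing shows. C1 carries a methyl group, is double-bonded to N8 and is single-bonded to O3. N8 carries a phenyl ring with two fluorine atoms on it, at the two meta positions. O3 carries a plain phenyl ring with no substituent, and C9 is the ring carbon bonded to O3. On the right-hand side that same plain ring sits on N8 through C9, so N8 bears both rings and O3 is bonded to C1 alone. Hence C9-N8 forms and C9-O3 breaks. In the same step O3-C1 rises to a double bond and C1-N8 drops to a single bond. The step drawn here, read from left to right, is a Chapman rearrangement.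

What could one expect from the structures alone? The forecaster pictured N8, C1, O3 and C9 all close together during the crossing. The forecaster expected poor overlap in that arrangement. C9 would have to pass through a roughly tetrahedral state with partial bonds to N8 and O3. The forecaster reasoned that the plain phenyl ring would give the attack of N8 on C9 no help. The forecaster argued that the two fluorine atoms would make N8 a weaker nucleophile. Each of these should add to the cost of the climb. The forecaster reasoned that the new bond at C9 would build up first, and that C9-O3 would lengthen only afterwards. It also expected a central transition state and a path in one stage.

Now let us follow the path from the reactant end. What follows is electronic energy at B3LYP-D3(BJ)/def2-SVP in the gas phase wherever nothing else is named, with each barrier counted from the minimum at the reactant end of the path. By bond order is meant the Wiberg bond order in the IAO basis.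

Watch C9 and its two partners, N8 and O3: at 24% of the stretch of the path in which the bonds change the electronic energy at B3LYP-D3(BJ)/def2-SVP in the gas phase is 33.9 kcal/mol above the minimum at the reactant end of the path, with C9-N8 at 2.04 Å (bond order 0.20), C9-O3 at 1.57 Å (0.80).

Where does the transition state lie? The transition state comes at 45% of the stretch of the path in which the bonds change. The blind forecast that the transition state would be central holds: judged by how far the bond changes have come, the transition state is central.

At that transition state the calculation gives a barrier of 42.5 kcal/mol in electronic energy above the minimum at the reactant end of the path at B3LYP-D3(BJ)/def2-SVP in the gas phase. Beside it stands a barrier of 44.2 kcal/mol in electronic energy above the minimum at the reactant end of the path at ωB97M-V/def2-TZVP//B3LYP-D3(BJ)/def2-SVP in the gas phase. The blind forecast of 40.0 kcal/mol for the barrier in electronic energy above the minimum at the reactant end of the path at B3LYP-D3(BJ)/def2-SVP in the gas phase came out 2.5 kcal/mol too low.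

Now the sequence. C9-N8 is half changed at 46% of the stretch of the path in which the bonds change, and C9-O3 is half changed at 47% of that stretch. The blind forecast that C9-N8 would change before C9-O3 along the path stays open: the calculation does not settle it.

Return to C9 between N8 and O3: at 49% of the stretch of the path in which the bonds change the electronic energy at B3LYP-D3(BJ)/def2-SVP in the gas phase is 42.1 kcal/mol above the minimum at the reactant end of the path, with C9-N8 at 1.84 Å (bond order 0.54), C9-O3 at 1.81 Å (0.46).

At 49% of that stretch the path is not yet at its end: the energy there lies 56.5 kcal/mol above the minimum at the product end of the path. The calculation puts the whole step at a reaction energy of -14.4 kcal/mol in electronic energy between the minima at the two ends of the path at B3LYP-D3(BJ)/def2-SVP in the gas phase. The blind forecast that the path would run in one stage holds: the path runs in one stage.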